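Reading `COC(=O)[C:7](C)=[N+:4]=[N-:8].N#C[C:1]#[CH:6]>>COC(=O)[C@:7]1(C)[N:4]=[N:8][CH:6]=[C:1]1C#N` as drawn, for my own notes: C7 carries a methyl group and a methyl ester group, C1 carries a cyano group, and C6 carries one hydrogen. As drawn, from left to right, this step is a 1,3-dipolar cycloaddition of a diazo compound to an alkyne. The left side has two molecules. In the diazo compound `COC(=O)[C:7](C)=[N+:4]=[N-:8]`, C7 is double-bonded to N4, which bears the formal plus charge, and N4 is double-bonded to the terminal N8, which bears the formal minus charge. In the alkyne `[CH:6]#[C:1]C#N`, C1 and C6 share the triple bond, with the cyano group on the C1 end and C6 as the terminal carbon. The right side has one molecule, `COC(=O)[C@:7]1(C)[N:4]=[N:8][CH:6]=[C:1]1C#N`, a neutral five-membered ring of C7, N4, N8, C6 and C1. Two new bonds are there: C7-C1 forms and N8-C6 forms. C7-N4 drops to a single bond, and C1-C6 drops to a double bond. Both formal charges are gone. C7 now has four different partners, namely the methyl group, the ester group, N4 and C1, and the product is drawn with one specified configuration at that carbon. Each reaction energy is taken between the separate, relaxed molecules of the two sides; the energies are electronic, in the gas phase; the geometries come from B3LYP-D3(BJ)/def2-SVP and stay the same at both levels. This step's reaction energy is -43.7 kcal/mol at M06-2X/def2-TZVP and -49.3 kcal/mol at ωB97M-V/def2-TZVP: the reaction energy shifts by -5.6 kcal/mol. For this class (479 counted steps), the shift has its median at -5.3 kcal/mol; -6.2 kcal/mol to -4.4 kcal/mol holds eight of ten; this step, one of those counted, lies inside that span. For a further step of this class, its reaction energy at M06-2X/def2-TZVP less 5.3 kcal/mol stands for the one at ωB97M-V/def2-TZVP, usually to within 0.9 kcal/mol, as far as that span reaches from the median; such a margin covers the move from one level to the other and says nothing of the error left at the second. Worked on this step, -43.7 kcal/mol less 5.3 kcal/mol makes -49.0 kcal/mol, where ωB97M-V/def2-TZVP gives -49.3 kcal/mol; the difference, 0.3 kcal/mol, is inside the margin.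

How often such an estimate holds was counted on some computed cases of the class; for further cases it may hold less often.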